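Let us begin with what the board gives us. In the reactant `C[C:9](=[O:7])[C@@H:1](C1OCCO1)[SiH:8](C)C` the atom C1 carries a hydrogen, the dimethylsilyl group through Si8 and the dioxolanyl group, and it is bonded to the carbonyl carbon C9. That carbon holds the carbonyl oxygen O7 and a methyl group. So silicon sits on the carbon next to the carbonyl, and O7 stands two bonds away from C1.

Now the change as drawn: `C[C:9](=[O:7])[C@@H:1](C1OCCO1)[SiH:8](C)C>>C/[C:9]([O:7][SiH:8](C)C)=[CH:1]/C1OCCO1`. Si8-O7 forms and Si8-C1 breaks. C1-C9 rises to a double bond, and C9-O7 drops to a single bond. The dimethylsilyl group has moved from carbon to oxygen, and the product carries a silyloxy group on C9.

The second path makes and breaks the same bonds, `C[C:9](=[O:7])[C@H:1](C1OCCO1)[SiH:8](C)C>>C/[C:9]([O:7][SiH:8](C)C)=[CH:1]\C1OCCO1`. It starts from `C[C:9](=[O:7])[C@H:1](C1OCCO1)[SiH:8](C)C`, which differs from the first reactant only in the configuration drawn at C1. The two reactants are mirror images, and either enantiomer can take either path. The fork lies in the name of the alkene. The Z-alkene path ends in `C/[C:9](=[CH:1]/C1OCCO1)[O:7][SiH:8](C)C`, where the dioxolanyl group stands on the same side of C1-C9 as the silyloxy group. The E-alkene path ends in `C/C(=C\C1OCCO1)O[SiH](C)C`, where the dioxolanyl group stands on the same side as the methyl group.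

The forecaster pictured silicon bridging C1 and O7 at the transition state. It reasoned that the methyl group on C9 would lie close to the plane of the new alkene. The forecaster argued that the dioxolanyl group would have two places to go. Next to the methyl group it would face a second carbon group across the new double bond. The forecaster thought that this would be costly. Next to the bridging silyl group it should cost less. It could also sit near the silicon, and the forecaster judged that contact a weak gain. The forecaster expected that the Z-alkene path would have the lower barrier. It also guessed a figure for the gap between the two barriers.

The level is ωB97M-V/def2-TZVP//B3LYP-D3(BJ)/def2-SVP in the gas phase and the energies are given in electronic energy, unless something else is named; a barrier is counted from the reactant at its lowest located minimum. On which path has which barrier, the blind forecast that the Z-alkene path would have the lower barrier does not hold: the barrier in electronic energy above the reactant at its lowest located minimum at ωB97M-V/def2-TZVP//B3LYP-D3(BJ)/def2-SVP in the gas phase on the Z-alkene path, 32.0 kcal/mol, is higher than that on the E-alkene path, 29.1 kcal/mol. The blind forecast of 1.5 kcal/mol for the gap by which the Z-alkene path would lie below the other, both barriers taken in electronic energy above the reactant at its lowest located minimum at ωB97M-V/def2-TZVP//B3LYP-D3(BJ)/def2-SVP in the gas phase, came out 4.4 kcal/mol too large.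

We write the two paths side by side, and the barrier in electronic energy above the reactant at its lowest located minimum at ωB97M-V/def2-TZVP//B3LYP-D3(BJ)/def2-SVP in the gas phase of the E-alkene path lies 2.9 kcal/mol below that of the Z-alkene path. In the calculation, the E-alkene path is favoured over the Z-alkene path, of the paths computed.

Now we go to the saddle points themselves, and for this charges are IAO charges and bond orders are Wiberg bond orders in the IAO basis, at B3LYP-D3(BJ)/def2-SVP. We ask where each saddle point stands between reactant and product, and the transition state is central in both paths. The Z-alkene path lets us compare the two bonds at silicon directly, and Si8-C1 and Si8-O7 are about equally far along at the Z-alkene transition state. We place the E-alkene path beside it, and the two paths are about the same in the share of its change in bond order that Si8-O7 has made, the share of its change in bond order that Si8-C1 has made, the charge on Si8 and the charge on O7, all at the transition state.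

What differs on the board? The atom that silicon is leaving is C1, and it carries -0.43 e on C1 at the Z-alkene transition state, beside -0.41 e on C1 at the E-alkene transition state. The two product alkenes come next, and the reaction energy in electronic energy between the separate, relaxed molecules of the two sides at ωB97M-V/def2-TZVP//B3LYP-D3(BJ)/def2-SVP in the gas phase on the Z-alkene path, -7.9 kcal/mol, is lower than that on the E-alkene path, -5.6 kcal/mol. Last we turn to the level used for the geometries, and the barrier in electronic energy above the reactant at its lowest located minimum at B3LYP-D3(BJ)/def2-SVP in the gas phase on the Z-alkene path, 34.7 kcal/mol, is higher than that on the E-alkene path, 31.5 kcal/mol.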